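`O=C(Nc1nc(-c2ccccc2)cs1)c1cn[c:4]([Br:3])cn1.[Cu:1]<-1([O:2]C)<-[n]2c(cc(C(C)(C)C)cc2)-c2[n]1ccc(C(C)(C)C)c2`

A: The organic partner is a pyrazine ring, with Br3 bonded to C4 and, on the carbon opposite, an amide whose nitrogen carries a phenylthiazole ring.

B: Then let us see the whole step, from that bromopyrazine amide and the copper methoxide to the copper aryl product: `O=C(Nc1nc(-c2ccccc2)cs1)c1cn[c:4]([Br:3])cn1.[Cu:1]<-1([O:2]C)<-[n]2c(cc(C(C)(C)C)cc2)-c2[n]1ccc(C(C)(C)C)c2>>[Cu:1]<-1(<-[n]2c(cc(C(C)(C)C)cc2)-c2cc(C(C)(C)C)cc[n]12)([Br:3])([c:4]1ncc(nc1)C(=O)Nc1nc(cs1)-c1ccccc1)[O:2]C`

A: The step is an oxidative addition of an aryl halide to a neutral copper complex.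

B: What sits on the metal before anything happens?

A: In the starting complex Cu1 bears di-tert-butylbipyridine and methoxide. Each pyridine ring of that chelate carries a tert-butyl group, and the rings are joined carbon to carbon.

B: Where do the shapes and energies that we read here come from?

A: The source of the energies and coordinates is a neural network potential named OrbMol v2.

B: What do the marks between the ring nitrogens and Cu1 stand for?

A: An arrow in the drawing is a bond whose two electrons come from the ligand. The link to O2 is drawn as an ordinary bond, and O2 keeps its methyl group.

B: Which atoms take part in the change?

A: As the drawing has it, Cu1-C4 and Cu1-Br3 form while C4-Br3 breaks. In the drawn product, Cu1 carries the chelate, O2, Br3 and C4, and the amide and phenylthiazole ride along on the pyrazine ring.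

B: Which spin state does the drawing leave us to assume?

A: All three points were calculated as singlets.

B: Do the drawn molecules begin as separate partners or as one unit?

A: The two molecules lie together as one complex at the start. The aryl halide is not yet bound to Cu1 at the start, and its approach is part of the climb.

B: How does the breaking bond look along the way?

A: At the start C4-Br3 is 1.89 Å, at the saddle point 2.20 Å, at the end 2.96 Å.

B: And the new contacts on the metal?

A: At the transition state Cu1-C4 is 1.99 Å, at the end 1.87 Å, and Cu1-Br3 is 2.41 Å in the transition structure and 2.31 Å at the end.

B: What happens to the angles around Cu1?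

A: The angle C4-Cu1-Br3 goes from 59° in the transition structure to 89° at the end, and the angle O2-Cu1-C4 moves from 86° at the saddle point to 79° at the end.

B: Does the bond to the methoxide oxygen take part?

A: Cu1-O2 is 1.90 Å in the transition state and 1.86 Å at the end.

B: Which energies do we read, then?

A: OrbMol v2 imitates ωB97M-V/def2-TZVPD, and a small network trained at that level on like steps corrected the electronic energies. Zero-point energy is left out of the electronic energies.

B: And the reference point?

A: Energies are gas-phase electronic energy, counted from the starting minimum.

B: From there the step needs an activation barrier of 18.1 kcal/mol.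

A: One conformer and arrangement of the partners was followed, and a lower one is not ruled out.

B: Where does the path finish?

A: The end lies 6.5 kcal/mol above the start. From the saddle point, the product faces 11.6 kcal/mol for the reverse step.

B: Does the calculation go on to the next stage of the cycle?

A: Only this one step of the cycle was calculated.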